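The reacting atoms of `C=CC[C@@H]1C[C@H:2]2[CH:5]=[C:7](C(=O)OC)[C@@H:3]1[O:6][C:4]2=O>>C=CC[C@@H]1C[CH:2]=[CH:5][C:7](C(=O)OC)=[CH:3]1.O=[C:4]=[O:6]` have a methyl ester group on C7 and an allyl group on the ring carbon bonded to C3. As drawn, from left to right, this step is a retro-Diels-Alder loss of carbon dioxide from the bicyclic adduct of a 2-pyrone and an alkene. The reactant `C=CC[C@@H]1C[C@H:2]2[CH:5]=[C:7](C(=O)OC)[C@@H:3]1[O:6][C:4]2=O` is built on a six-membered carbocycle of C2, C5, C7, C3, the allyl-bearing carbon and a methylene carbon. C2 and C3 are its bridgeheads, each with one hydrogen. Three bridges of two atoms join them: C5 and C7, linked by a double bond; the methylene carbon, bonded to C2, and the allyl-bearing carbon, bonded to C3; and the lactone bridge of C4 and O6, in which C4 also carries a carbonyl oxygen. C5 bears one hydrogen, and C7 bears the ester group in place of one. Two bonds break, C2-C4 and C3-O6. C4 and O6 leave as `O=[C:4]=[O:6]`, and O6-C4 gains double-bond character. C5-C7 drops to a single bond. C2-C5 rises to a double bond. C7-C3 rises to a double bond. The other product, `C=CC[C@H]1[CH:3]=[C:7](C(=O)OC)[CH:5]=[CH:2]C1`, is a cyclohexadiene in which C7, an inner carbon of the diene, bears the ester group. C2 and C3 each have four neighbours in the reactant and three in this product.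

As its zero a barrier has the reactant at its lowest located minimum; the structures are the gas-phase ones throughout, and a solvent model is laid on them in single-point calculations; one level serves throughout, B3LYP-D3(BJ)/def2-SVP, and the energies are electronic. The barrier of this step is 31.7 kcal/mol in a conductor-like polarizable continuum model of acetonitrile, 31.9 kcal/mol in the SMD (solvation model based on density) continuum model of acetonitrile, and the shift is +0.2 kcal/mol. With 400 steps of this class counted, a median shift of +0.3 kcal/mol is found, and a span of +0.1 kcal/mol to +0.4 kcal/mol for eight of ten; this step belongs to those counted and lies within that span. Turning to a further step of this class, the estimate of the barrier in the SMD model of acetonitrile is the value in the conductor-like model of acetonitrile plus 0.3 kcal/mol, plus or minus 0.2 kcal/mol (so far does the span reach from its median); the margin speaks of the shift alone and leaves open whether either model is right; with 0.2 kcal/mol of margin on 0.3 kcal/mol, eight cases of ten share the sign of the shift, while its size runs from +0.1 kcal/mol to +0.4 kcal/mol. This step's barrier by the rule is 31.7 kcal/mol plus 0.3 kcal/mol, which is 32.0 kcal/mol, and the calculation in the SMD model of acetonitrile has 31.9 kcal/mol, and that leaves 0.1 kcal/mol, inside the margin; the barrier in the conductor-like model of acetonitrile, left as it is, lies 0.2 kcal/mol from the value computed in the SMD model of acetonitrile.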